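In `CC[CH:3]=[N+:2]=[N-:8].C/[CH:1]=[CH:5]\C=O>>CC[C@H:3]1[N:2]=[N:8][C@H:1](C)[C@@H:5]1C=O`, the groups on the reacting atoms can be read directly from the drawing. C3, the carbon of the diazo compound, bears an ethyl group and one hydrogen. C1 and C5 are the two alkene carbons of the partner: C1 bears a methyl group and one hydrogen, and C5 bears an aldehyde group and one hydrogen. This partner is an unsaturated aldehyde of four carbons, with its methyl and aldehyde groups cis across the double bond. The nitrogen chain of the diazo compound runs from C3 to N2, which carries a formal positive charge, and on to the terminal N8, which carries a formal negative charge. Two bonds form, C3-C5 and N8-C1; C3-N2 drops to a single bond, and C5-C1 drops to a single bond. At the transition state the reacting atoms form a ring of five atoms, and the aldehyde group is s-trans, with its oxygen on the side of its bond to C5 away from the double bond C5-C1. The product has a new ring of five atoms, in which C3, C1 and C5 are each a stereocentre as drawn and N2 and N8 carry no formal charge.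

This reaction's class has a card (the numbers of one class's reactions, counted together), which rests on 39 reactions of our own computing; each is, as drawn, a 1,3-dipolar cycloaddition of a diazo compound to an alkene; all of them pair a diazo compound with an (E)-1,2-disubstituted alkene, a (Z)-1,2-disubstituted or trisubstituted alkene, a cyclopropene, or a doubly activated cyclic alkene; they have 9 to 12 non-hydrogen atoms in all. Measured from the separated molecules, every barrier here is an electronic energy at ωB97M-V/def2-TZVP//B3LYP-D3(BJ)/def2-SVP in the gas phase. The card's barriers have a median of 10.6 kcal/mol; eight of ten lie between 6.7 kcal/mol and 15.2 kcal/mol. Estimating each member by the median of all the others gives a mean absolute error of 2.9 kcal/mol, and 38% of the members come out within two kcal/mol. This reaction's own estimate, made without it, is 10.9 kcal/mol. Calculated, this reaction's barrier is 9.6 kcal/mol. Against the card's middle eight tenths this barrier lies inside the span. The estimate is 1.3 kcal/mol too high; this miss is smaller than the card's mean error, 2.9 kcal/mol. At the saddle point, C3-C5: between 2.13 Å and 2.32 Å in eight of ten of the card's reactions, 2.21 Å by the card's estimate, 2.27 Å in the calculation; N8-C1: between 2.16 Å and 2.43 Å in eight of ten of the card's reactions, 2.30 Å by the card's estimate, 2.16 Å in the calculation.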